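`N#Cc1cccc([C:9](/[CH:6]=[CH:5]\[CH:8]=[CH2:2])=[CH2:3])c1>>N#Cc1cccc([C:9]2=[CH:6][CH:5]=[CH:8][CH2:2][CH2:3]2)c1`

`OC[C:9](/[CH:6]=[CH:5]\[CH:8]=[CH2:2])=[CH2:3]>>OC[C:9]1=[CH:6][CH:5]=[CH:8][CH2:2][CH2:3]1`

The two reactions shown share their class: either one, taken from left to right as drawn, is a 6 pi electrocyclic ring closure.

Both reactions work on one carbon skeleton, and the group on C9 is what tells them apart. The left-hand side of the 3-cyanophenyl member and of the hydroxymethyl member is an open chain of six carbons, running C3, C9, C6, C5, C8, C2, with double bonds at C9-C3, C5-C6 and C2-C8. The right-hand side of each member is a six-membered ring with two double bonds in it. The new bond is C2-C3, joining the two chain ends and closing the ring. C6-C9 rises to a double bond, and C8-C5 rises to a double bond. C9-C3, C5-C6 and C2-C8 each drop to a single bond. The 3-cyanophenyl member carries a benzene ring with a cyano group at its meta position, attached to C9 through a ring carbon. The hydroxymethyl member carries a methylene carbon bearing a hydroxyl group, attached to C9 through that carbon. C9 is itself an atom whose bonds change, and the group sits directly on it on each side: on the left at the double bond to C3, on the right at the ring double bond to C6.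

Which member has the lower, that is the more negative, reaction energy is said only for differences above 1.0 kcal/mol; a reaction energy is, for both members, the difference between the reactant and the product, each at its lowest located minimum, left-hand side subtracted from right-hand side; neither the kind of energy nor the medium changes: each number is an electronic reaction energy in the gas phase; the same structures, those optimised at B3LYP-D3(BJ)/def2-SVP, are used at both levels.

The 3-cyanophenyl member has a reaction energy of -22.0 kcal/mol at B3LYP/def2-SVP, the hydroxymethyl member one of -19.3 kcal/mol; the 3-cyanophenyl member's reaction energy is the lower of the two, by 2.7 kcal/mol.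

At B3LYP-D3(BJ)/def2-SVP, -21.8 kcal/mol is computed as the reaction energy of the 3-cyanophenyl member, -20.1 kcal/mol as that of the hydroxymethyl member, so that the 3-cyanophenyl member lies 1.7 kcal/mol lower.

The difference, the hydroxymethyl member's reaction energy less the 3-cyanophenyl member's, is itself a reaction energy: that of a formal exchange, the hydroxymethyl member's reaction run forwards and the 3-cyanophenyl member's run backwards.

Putting B3LYP-D3(BJ)/def2-SVP in place of B3LYP/def2-SVP shifts the 3-cyanophenyl member's reaction energy by +0.2 kcal/mol and the hydroxymethyl member's by -0.8 kcal/mol; the difference was +2.7 kcal/mol and becomes +1.7 kcal/mol: a change of 1.0 kcal/mol.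

Within the class (146 counted pairs from 97 reactions), the median sizes are 0.8 kcal/mol for the shift of a reaction energy and 0.3 kcal/mol for the change of a difference; in eight pairs out of ten the change stays at 1.0 kcal/mol or less; of 98 pairs with a lower member at B3LYP/def2-SVP, that member is still the lower at B3LYP-D3(BJ)/def2-SVP in 95, the other one in none, and the call is too close in 3; this pair was itself counted for the class.

For one more pair from the class, the difference at B3LYP/def2-SVP serves as the estimate at B3LYP-D3(BJ)/def2-SVP, to within 1.0 kcal/mol eight times out of ten; the ranking is kept in 95 of 98 ranked pairs; for a single reaction energy the median shift is 0.8 kcal/mol: at least twice a difference's 0.3 kcal/mol; whether either level is right in itself, these counts do not say.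

For this pair the rule is off by 1.0 kcal/mol, a miss within the 1.0 kcal/mol that covers eight pairs in ten; the 3-cyanophenyl member stays the lower member, at B3LYP/def2-SVP and at B3LYP-D3(BJ)/def2-SVP.

How often such an estimate holds was counted on some computed cases of the class; for further cases it may hold less often.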